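Which bonds change, how far have they come at the transition state, and how high is the barrier in the step `C[N-:9][N+:5]#[C:7]C1CCCC1.C[N:3]=[CH2:8]>>C[N:9]1[N:5]=[C:7](C2CCCC2)[N:3](C)[CH2:8]1`, where partner A is `C[N-:9][N+:5]#[C:7]C1CCCC1`, which bears N5, C7 and N9, and partner B is `[CH2:8]=[N:3]C`, which bears N3 and C8?

The frontier orbitals come at the start. Partner A has the HOMO of partner A at -5.7 eV at B3LYP-D3(BJ)/def2-SVP and the LUMO of partner A at -0.3 eV at B3LYP-D3(BJ)/def2-SVP. Partner B has the HOMO of partner B at -6.9 eV at B3LYP-D3(BJ)/def2-SVP and the LUMO of partner B at -0.3 eV at B3LYP-D3(BJ)/def2-SVP. Which pairing of occupied and empty orbitals offers the narrower gap? Between the two pairings, the gap from the HOMO of partner B to the LUMO of partner A at B3LYP-D3(BJ)/def2-SVP, 6.6 eV, is larger than the gap from the HOMO of partner A to the LUMO of partner B at B3LYP-D3(BJ)/def2-SVP, 5.4 eV.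

As drawn, from left to right, this step is a 1,3-dipolar cycloaddition of a nitrile imine to an imine.

Now the drawn structures. In partner A, N9 bears a methyl group and the negative formal charge, N5 bears the positive formal charge, and C7 bears the cyclopentyl ring. In partner B, N3 bears a methyl group and C8 is a methylene end. Two bonds form, C7-N3 and N9-C8, and a ring of five atoms closes. N3-C8 drops to a single bond. C7-N5 is drawn triple in partner A and double in the product.

How far has each new bond come at the transition state, and which partner gives electrons? Throughout, by bond order is meant the Wiberg bond order in the IAO basis, by charge the IAO charge, at B3LYP-D3(BJ)/def2-SVP. The saddle point has C7-N3 at 2.23 Å and N9-C8 at 2.35 Å at the transition state. For comparison, the finished ring has a C7-N3 distance of 1.40 Å at the product end of the path and an N9-C8 distance of 1.46 Å. The forming bonds carry a C7-N3 bond order of 0.24 at the transition state and an N9-C8 bond order of 0.22. Within the partners, the transition state has a C7-N5 bond order of 2.12, an N3-C8 bond order of 1.74 and an N9-N5 bond order of 1.36. On average the two forming bonds stand at 21% of their change in bond order, and C7-N3 and N9-C8 are about equally far along at the transition state. This is an early transition state. The path runs in one stage, with a synchronicity of 1.00 at the transition state. As for the electrons, partner A has given up 0.04 e of charge at the transition state, and partner B has taken up 0.04 e of charge at the transition state.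

How high is the climb, and where does the step end? For the energies, unless something else is named, barriers are counted from the complex of the two partners and given in electronic energy with zero-point energy, in the gas phase, at PBE0-D3(BJ)/def2-SVP//B3LYP-D3(BJ)/def2-SVP. The calculation gives a barrier of 9.4 kcal/mol in electronic energy with zero-point energy above the complex of the two partners at PBE0-D3(BJ)/def2-SVP//B3LYP-D3(BJ)/def2-SVP in the gas phase. Next comes a -62.5 kcal/mol reaction energy in electronic energy with zero-point energy between the minima at the two ends of the path at PBE0-D3(BJ)/def2-SVP//B3LYP-D3(BJ)/def2-SVP in the gas phase.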